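`C[CH:1]1C[N:9]=[CH:6][O:8]1`

Four atoms, C1, O8, C6 and N9, form the ring at the saddle point in which the bonds of `C[CH:1]1C[N:9]=[CH:6][O:8]1>>C[CH:1]1C[N:9]1[CH:6]=[O:8]` change. In this step, as in every member of its class, a carbon-nitrogen bond forms, a carbon-oxygen bond breaks, a carbon-oxygen single bond becomes a double bond and a carbon-nitrogen double bond becomes a single bond; the members are steps that start from one molecule, all from two public data sets and recomputed here. In the steps of one class the same bonds change and the same ones share an atom; the members have at most 9 non-hydrogen atoms.

What is the starting molecule? It is an oxazoline, a five-membered ring that runs from C1 through O8, C6 and N9 to an unlabelled methylene carbon, which closes back onto C1.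

What sits at the reacting atoms? C1 is a saturated ring carbon: it carries a methyl group and one hydrogen, and its ring neighbours are O8 and the methylene carbon. O8 is the ring oxygen, singly bonded to C1 and to C6. C6 carries one hydrogen and stands between O8 and N9. N9 carries no hydrogen; it is double-bonded to C6 and singly bonded to the methylene carbon.

Which bonds change, and between which atoms? C1-O8 breaks. C1-N9 forms. C6-O8 rises to a double bond. C6-N9 drops to a single bond.

What is new in the product? C1, N9 and the methylene carbon make up a three-membered ring, an aziridine. N9 bears C6 outside that ring, as a formyl group whose carbon holds the hydrogen and O8 as its carbonyl oxygen.

Measured from the minimum at the reactant end of the path, the two barriers share one level, B3LYP-D3(BJ)/def2-SVP, which also gave geometries and harmonic frequencies; the gas counts as ideal, 1 atm, 298.15 K; in this class one molecule passes through the saddle point. The Gibbs free energy of activation is the electronic barrier plus the changes in zero-point energy and thermal enthalpy, plus the entropy term, which is minus the temperature times the change in entropy. -3.2 kcal/mol: that is the correction of this step, whose barrier is 53.6 kcal/mol in electronic energy and 50.4 kcal/mol in free energy. -0.5 kcal/mol is the entropy term by itself: translation and nearly all rotation of the single molecule carry through to the saddle point unchanged. Four in five of 46 counted steps of the class show a correction from -3.6 kcal/mol to -0.4 kcal/mol, median -1.9 kcal/mol; this step's correction lies inside that range. To estimate a further step of this class, take 1.9 kcal/mol off its electronic barrier and expect to be within 1.7 kcal/mol, as for at least four in five counted steps. Here: 51.7 kcal/mol with the median correction, 50.4 kcal/mol by the calculation: 1.3 kcal/mol apart, inside the margin.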